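I read the drawing first: `COC(OC)[C:2](/[CH:9]=[CH:6]\[CH:8]=[CH2:7])=[CH2:1]>>COC(OC)[C:2]1=[CH:9][CH:6]=[CH:8][CH2:7][CH2:1]1`. C1 and C7 are the two atoms that meet, and both are bare methylene ends. C1 sits on C2, and C2 carries the dimethoxymethyl group. C7 sits on C8, and C8 bears only hydrogen. So the group stands next to one reacting atom and on neither. C7-C1 forms, so a ring closes. C2-C1 drops to a single bond. C6-C9 and C7-C8 each drop to a single bond too. C9-C2 rises to a double bond, and C8-C6 rises to a double bond. The drawn product holds a ring of six carbon atoms.

As drawn, from left to right, this step is a 6 pi electrocyclic ring closure.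

How high should the climb be? The forecaster assumed that the lowest reactant minimum would be an extended conformer. It reasoned that part of the barrier would be the price of reaching a coiled form. The forecaster expected the group to add a small amount to the barrier. What about the energy of the whole step? The forecaster reasoned that one pi bond would be traded for one sigma bond and a new ring. It expected a release of energy, partly offset by some lost conjugation. It guessed a number for each.

Now I fix my terms. Unless the sentence names something else, read every energy as electronic energy at ωB97M-V/def2-TZVP on geometries from B3LYP-D3(BJ)/def2-SVP in the gas phase and every barrier as measured from the reactant at its lowest located minimum.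

I start with the bare climb. The calculation has a 24.9 kcal/mol barrier at ωB97M-V/def2-TZVP//B3LYP-D3(BJ)/def2-SVP in the gas phase, in electronic energy, above the reactant at its lowest located minimum. On that climb, the blind forecast of 31.0 kcal/mol for the barrier in electronic energy above the reactant at its lowest located minimum at ωB97M-V/def2-TZVP//B3LYP-D3(BJ)/def2-SVP in the gas phase lies 6.1 kcal/mol over the calculated value.

I commit to going through the kinds of energy one at a time. Zero-point energy is the vibrational energy a molecule keeps even in its lowest state. With that term in, I write down a 24.7 kcal/mol barrier at ωB97M-V/def2-TZVP//B3LYP-D3(BJ)/def2-SVP in the gas phase, in electronic energy with zero-point energy, above the reactant at its lowest located minimum. Enthalpy comes next, as a 24.1 kcal/mol barrier at ωB97M-V/def2-TZVP//B3LYP-D3(BJ)/def2-SVP in the gas phase, in enthalpy, above the reactant at its lowest located minimum. Harmonic free energy then yields a 25.4 kcal/mol barrier at ωB97M-V/def2-TZVP//B3LYP-D3(BJ)/def2-SVP in the gas phase, in free energy (harmonic, 1 atm), above the reactant at its lowest located minimum. Now the low modes: I get a 25.3 kcal/mol barrier at ωB97M-V/def2-TZVP//B3LYP-D3(BJ)/def2-SVP in the gas phase, in free energy (low modes after Grimme, 1 atm), above the reactant at its lowest located minimum. Last comes the standard state, where I note a 25.4 kcal/mol barrier at ωB97M-V/def2-TZVP//B3LYP-D3(BJ)/def2-SVP in the gas phase, in free energy (harmonic, 1 M), above the reactant at its lowest located minimum and a 25.3 kcal/mol barrier at ωB97M-V/def2-TZVP//B3LYP-D3(BJ)/def2-SVP in the gas phase, in free energy (low modes after Grimme, 1 M), above the reactant at its lowest located minimum.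

What do other levels give? Keeping the structures of the saddle point and of the minima on both sides as B3LYP-D3(BJ)/def2-SVP gave them, the barrier in electronic energy above the reactant at its lowest located minimum in the gas phase is 22.9 kcal/mol at B3LYP-D3(BJ)/def2-SVP, 24.8 kcal/mol at M06-2X/def2-TZVP, 21.2 kcal/mol at PBE0-D3(BJ)/def2-SVP and 24.9 kcal/mol at ωB97M-V/def2-TZVP. I take the shifts one by one. Set against B3LYP-D3(BJ)/def2-SVP, M06-2X/def2-TZVP//B3LYP-D3(BJ)/def2-SVP raises the barrier, counted from the reactant at its lowest located minimum, by 1.9 kcal/mol; both barriers are in electronic energy in the gas phase. Set against B3LYP-D3(BJ)/def2-SVP, PBE0-D3(BJ)/def2-SVP//B3LYP-D3(BJ)/def2-SVP lowers the barrier, counted from the reactant at its lowest located minimum, by 1.7 kcal/mol; both barriers are in electronic energy in the gas phase.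

Where does the step lead? It ends at a -24.5 kcal/mol reaction energy at ωB97M-V/def2-TZVP//B3LYP-D3(BJ)/def2-SVP in the gas phase, in electronic energy, between the reactant and the product, each at its lowest located minimum. The blind forecast of -18.0 kcal/mol for the reaction energy in electronic energy between the reactant and the product, each at its lowest located minimum at ωB97M-V/def2-TZVP//B3LYP-D3(BJ)/def2-SVP in the gas phase lies 6.5 kcal/mol over the calculated value. I also note a -26.3 kcal/mol reaction energy at ωB97M-V/def2-TZVP//B3LYP-D3(BJ)/def2-SVP in the gas phase, in electronic energy, between the minima at the two ends of the path. I close with a -25.3 kcal/mol reaction energy at B3LYP-D3(BJ)/def2-SVP in the gas phase, in electronic energy, between the minima at the two ends of the path.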